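Exam question: follow the reaction `N#CC[C:2](CC#N)=[O+:1][O-:3].Clc1ccccc1C[OH:9]>>N#CC[C:2](CC#N)([O:1][OH:3])[O:9]Cc1ccccc1Cl` along its path from the reactant end to the product end.

Two bonds have to be made and one broken: C2-O9 forms, O3-H9 forms and O9-H9 breaks. In the same step C2-O1 drops to a single bond. The left-hand molecule has C2 as its central carbon: it carries two identical arms, each a methylene bearing a cyano group, and a double bond to O1. O1 bears the formal positive charge and is bonded to O3, which bears the formal negative charge and is the terminal oxygen. The partner is a benzyl alcohol with a chlorine on the ring carbon next to the one that holds the methylene group. O9 stands on that methylene and carries H9. In the drawn product C2 has four single bonds, to the two arms, to O1 and to O9. O1 stays bonded to O3, and the former H9 now sits on O3, so the chain of two oxygens on C2 ends in H9. The chlorine-bearing ring and both cyano groups are drawn alike on both sides.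

The step drawn here, read from left to right, is an addition of the O-H bond of a single water or alcohol molecule across a carbonyl oxide, computed in the gas phase.

For the numbers on the way, unless the sentence names something else, read every energy as electronic energy at B3LYP-D3(BJ)/def2-SVP in the gas phase and every barrier as measured from the complex of the two partners. Throughout, bond orders are Wiberg bond orders in the IAO basis and charges are IAO charges.

The atoms to watch along the path are C2, O9, O3 and H9. The point at 24% of the stretch of the path in which the bonds change has an electronic energy at B3LYP-D3(BJ)/def2-SVP in the gas phase of 6.3 kcal/mol above the complex of the two partners, with 2.10 Å for C2-O9 (bond order 0.26), 1.55 Å for O3-H9 (0.22), 1.04 Å for O9-H9 (0.66).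

Where does the transition state lie? The transition state lies at 30% of the stretch of the path in which the bonds change.

How high is that saddle point? The calculation gives a barrier of 6.4 kcal/mol at B3LYP-D3(BJ)/def2-SVP in the gas phase, in electronic energy, above the complex of the two partners. Beside it stands a barrier of 5.5 kcal/mol at ωB97M-V/def2-TZVP//B3LYP-D3(BJ)/def2-SVP in the gas phase, in electronic energy, above the complex of the two partners.

How far have the three drawn bonds come at that point? At the transition state the three forming and breaking bonds stand, on average, at 23% of their change in bond order; under 40% counts as early and over 60% as late, so it is early; the per cent of the stretch measures something else, the place on the way.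

Then the atoms to look at are again C2, O9 and H9. The point at 98% of the stretch of the path in which the bonds change has an electronic energy at B3LYP-D3(BJ)/def2-SVP in the gas phase of 30.1 kcal/mol below the complex of the two partners, with 1.42 Å for C2-O9 (bond order 0.95), 0.98 Å for O3-H9 (0.81), 1.87 Å for O9-H9 (0.06). The point at 98% of that stretch is not the path's end: its energy stands 4.2 kcal/mol above the minimum at the product end of the path. The step comes with a -34.3 kcal/mol reaction energy at B3LYP-D3(BJ)/def2-SVP in the gas phase, in electronic energy, between the minima at the two ends of the path.

Do O3-H9 and O9-H9 change together or one after the other? Along the path O3-H9 and O9-H9 change together.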